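Two bonds have to be made in `N#C[c:9]1[cH:8][cH:6]o[cH:5]1.c1coc([CH:2]=[S:1])n1>>N#C[C:9]1=[CH:8][C@@H:6]2O[C@H:5]1[S:1][C@@H:2]2c1ncco1`: C6-C2 and C5-S1. The step drawn here, read from left to right, is a hetero-Diels-Alder reaction of a diene with a thiocarbonyl compound. Partner A is `N#C[c:9]1[cH:8][cH:6]o[cH:5]1`, which bears C5, C6, C8 and C9, and partner B is `[S:1]=[CH:2]c1ncco1`, which bears S1 and C2. In the five-membered ring of partner A, C5 and C6 are the two carbons bonded to the oxygen, and in the product the oxygen still links them. The cyano group stands on C9, next to C5, while C8, next to C6, carries a hydrogen. On partner B, C2 carries the oxazole ring and a hydrogen. As drawn, C2-S1 drops to a single bond, C6-C8 and C9-C5 drop to single bonds, and C8-C9 rises to a double bond.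

What has to be known? Do the new bonds arrive in a single event, or by way of an intermediate? How far has each come at the saddle point? Which partner gives electrons, and what does the bending cost?

The path runs in one stage, through a saddle point with a single imaginary frequency of 400i cm-1. At that transition state the reacting atoms form a ring of six atoms, and the arrangement is endo. How long are the new contacts there? The optimised structure has lengths of 2.15 Å for C6-C2 and 2.25 Å for C5-S1 at the transition state. The path finishes with C6-C2 at 1.59 Å at the product end of the path and C5-S1 at 1.90 Å.

Lengths of different atom pairs need a common measure: the bond orders are of Wiberg's kind, in the IAO basis and the charges are IAO charges. How far has each new bond come? The bond order of C5-S1 at the transition state, 0.50, is larger than that of C6-C2, 0.42. C6-C2 stands at 45% of its change in bond order at the transition state, and C5-S1 stands at 55% of its change in bond order. On average the two forming bonds stand at 50% of their change in bond order, and the transition state is central. What of the bonds in the two old frameworks? The saddle point has a bond order of 1.35 for C2-S1 at the transition state and a bond order of 1.48 for C8-C9.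

Now the direction of electron flow. Partner A has given up 0.16 e of charge at the transition state, and partner B has taken up 0.16 e of charge at the transition state. The frontier orbitals give a second view: the gap from the HOMO of partner B to the LUMO of partner A at B3LYP-D3(BJ)/def2-SVP, 5.1 eV, is larger than the gap from the HOMO of partner A to the LUMO of partner B at B3LYP-D3(BJ)/def2-SVP, 4.2 eV.

How high is the climb, and how much does the answer depend on the method? Unless the sentence names something else, read every energy as enthalpy at B3LYP-D3(BJ)/def2-SVP in the gas phase and every barrier as measured from the separated molecules. In the calculation, on the geometries optimised at B3LYP-D3(BJ)/def2-SVP, the saddle point's and those of the minima on both sides, the barrier in enthalpy above the separated molecules in the gas phase comes to 7.4 kcal/mol at B3LYP-D3(BJ)/def2-SVP, 17.0 kcal/mol at B3LYP/6-31G(d), 10.4 kcal/mol at B3LYP-D3(BJ)/def2-TZVP and 12.4 kcal/mol at ωB97X-D/def2-TZVP. And a continuum around the molecules? The barrier, counted from the separated molecules, moves by 0.4 kcal/mol on the way from the gas phase into the SMD (solvation model based on density) continuum model of acetonitrile, at B3LYP-D3(BJ)/def2-SVP, in electronic energy: the two values count as about the same.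

What does it cost to bend each partner into shape? The electronic distortion energy of partner A at B3LYP-D3(BJ)/def2-SVP in the gas phase, 20.1 kcal/mol, is larger than that of partner B, 8.7 kcal/mol. What do the partners pay back once they are in contact? The 20.1 kcal/mol of electronic energy to distort partner A, the 8.7 kcal/mol of electronic energy to distort partner B and the electronic interaction energy of -21.9 kcal/mol between them add up to the barrier of 6.9 kcal/mol in electronic energy above the separated molecules at B3LYP-D3(BJ)/def2-SVP in the gas phase.

Where does the step end? The calculation arrives at a reaction energy of -6.9 kcal/mol in enthalpy between the separate, relaxed molecules of the two sides at B3LYP-D3(BJ)/def2-SVP in the gas phase.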